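Here is the step; read it for the bonds that have to be made and broken: `C[C:9]1=[CH:8][CH2:10][C:2](c2ccc(C#N)cc2)=[CH:1][CH2:6]1>>C[c:9]1[cH:8][cH:10][c:2](-c2ccc(C#N)cc2)[cH:1][cH:6]1.[H][H]`. The step drawn here, read from left to right, is a loss of dihydrogen from a cyclohexa-1,4-diene to an arene. Which bonds are they? The new one is H10-H6, which joins the two named hydrogens into the dihydrogen molecule on the right. Two bonds break to supply those hydrogens: H10-C10 and C6-H6. What is the molecule on the left? It is a six-membered carbon ring, taken in the sequence C9, C8, C10, C2, C1, C6, with C8-C9 and C1-C2 drawn as double bonds. C10 and C6 are the ring methylene carbons, and they stand opposite each other across the ring. Each carries another hydrogen beside the one that leaves. What sits next to these carbons? C10 is bonded to C8, which bears one hydrogen, and to C2, which bears a phenyl ring with a cyano group para to the bond that links the rings. C6 is bonded to C1, which bears one hydrogen, and to C9, which bears a methyl group. And the organic molecule on the right? It is a biphenyl, with the methyl group on one ring and the cyano group on the other. What becomes of the ring bonds as drawn? C10-C8, C10-C2, C9-C6 and C6-C1, single in the diene, gain double-bond character in the arene ring, while C8-C9 and C1-C2 give up their drawn double bonds for arene ring bonds. The comparison is of electronic energies in the gas phase; the two levels differ in how the energy is computed, not in the structures: the geometries are those of B3LYP-D3(BJ)/def2-SVP; each reaction energy is taken between the separate, relaxed molecules of the two sides. From B3LYP-D3(BJ)/def2-SVP to ωB97M-V/def2-TZVP this step's reaction energy goes from -0.3 kcal/mol to 2.1 kcal/mol: the reaction energy shifts by +2.4 kcal/mol; so the reaction energy changes sign with the level. Among the 117 steps counted for this class, the same change of level shifts the reaction energy by +2.7 kcal/mol in the median, by +2.3 kcal/mol to +3.5 kcal/mol in eight of ten; this step is among those counted and lies inside that span. As to a further step of the class, add 2.7 kcal/mol to its reaction energy at B3LYP-D3(BJ)/def2-SVP to estimate the one at ωB97M-V/def2-TZVP; 0.8 kcal/mol is the margin (how far that span reaches from its median); the margin is on the shift between the two levels alone, not on how accurate either level is. For this step the rule yields -0.3 kcal/mol plus 2.7 kcal/mol, that is 2.4 kcal/mol, where ωB97M-V/def2-TZVP gives 2.1 kcal/mol, 0.3 kcal/mol away, inside the margin.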